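A student asks: how high is the barrier of this step, when one saddle point can be quoted as so many different numbers?

Let us begin with the drawing: `CC(C)C[C:2]1=[CH:6][CH2:1]S[CH2:8]1>>CC(C)C[c:2]1[cH:6][cH:1]s[cH:8]1.[H][H]`. Two ring carbons carry the hydrogens that leave, H1 on C1 and H8 on C8. Both of these carbons are bonded to the ring sulfur. C8 is bonded to C2, which bears the isobutyl group, and C1 is bonded to C6, which bears a hydrogen. The bonds H1-C1 and C8-H8 break, and H1-H8 forms. C1-C6 and C2-C8 each rise to a double bond, and C6-C2 drops to a single bond.

The step drawn here, read from left to right, is a loss of dihydrogen from a five-membered ring (a 1,4-elimination across the ring).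

Before any calculation, one would expect a cyclic transition state, and no charges or radicals should develop. The forecaster reasoned that the carbon-hydrogen bonds would have to break in a bent, poorly overlapping geometry. It thought the sulfur lone pairs would weaken the adjacent carbon-hydrogen bonds slightly. The forecaster judged the isobutyl group to have essentially no influence on the barrier. For the reaction energy, the forecaster reasoned that the carbon-hydrogen bonds would be traded for the hydrogen-hydrogen bond, a new carbon-carbon pi bond and the stabilisation of the thiophene ring. It expected an uphill step in electronic energy.

Now we can fix the ground: unless the sentence names something else, read every energy as electronic energy at ωB97M-V/def2-TZVP on geometries from B3LYP-D3(BJ)/def2-SVP in the gas phase and every barrier as measured from the reactant at its lowest located minimum.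

Every figure that comes next belongs to one saddle point, and each kind of energy gives its own. We start from the bare electronic energy, where the step has a barrier of 63.5 kcal/mol at ωB97M-V/def2-TZVP//B3LYP-D3(BJ)/def2-SVP in the gas phase, in electronic energy, above the reactant at its lowest located minimum. The blind forecast of 42.0 kcal/mol for the barrier in electronic energy above the reactant at its lowest located minimum at ωB97M-V/def2-TZVP//B3LYP-D3(BJ)/def2-SVP in the gas phase proved 21.5 kcal/mol too low.

The next rung is zero-point energy, which brings a barrier of 58.8 kcal/mol at ωB97M-V/def2-TZVP//B3LYP-D3(BJ)/def2-SVP in the gas phase, in electronic energy with zero-point energy, above the reactant at its lowest located minimum.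

The enthalpy of activation is the enthalpy of the saddle point minus that of the reactant, which puts thermal energy and a pressure-volume term on top of the zero-point energy. On this rung the step has a barrier of 58.3 kcal/mol at ωB97M-V/def2-TZVP//B3LYP-D3(BJ)/def2-SVP in the gas phase, in enthalpy, above the reactant at its lowest located minimum.

Free energy comes next, with a barrier of 59.4 kcal/mol at ωB97M-V/def2-TZVP//B3LYP-D3(BJ)/def2-SVP in the gas phase, in free energy (harmonic, 1 atm), above the reactant at its lowest located minimum. The treatment of the low modes brings a barrier of 59.3 kcal/mol at ωB97M-V/def2-TZVP//B3LYP-D3(BJ)/def2-SVP in the gas phase, in free energy (low modes after Grimme, 1 atm), above the reactant at its lowest located minimum. The standard state is the final choice, and here the step has a barrier of 59.4 kcal/mol at ωB97M-V/def2-TZVP//B3LYP-D3(BJ)/def2-SVP in the gas phase, in free energy (harmonic, 1 M), above the reactant at its lowest located minimum, or a barrier of 59.3 kcal/mol at ωB97M-V/def2-TZVP//B3LYP-D3(BJ)/def2-SVP in the gas phase, in free energy (low modes after Grimme, 1 M), above the reactant at its lowest located minimum.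

Now to where the step leads. The path has a 15.7 kcal/mol reaction energy at ωB97M-V/def2-TZVP//B3LYP-D3(BJ)/def2-SVP in the gas phase, in electronic energy, between the minima at the two ends of the path. The calculation also gives a 15.3 kcal/mol reaction energy at B3LYP-D3(BJ)/def2-SVP in the gas phase, in electronic energy, between the minima at the two ends of the path. The step shows a 16.3 kcal/mol reaction energy at ωB97M-V/def2-TZVP//B3LYP-D3(BJ)/def2-SVP in the gas phase, in electronic energy, between the separate, relaxed molecules of the two sides. The blind forecast of 8.0 kcal/mol for the reaction energy in electronic energy between the separate, relaxed molecules of the two sides at ωB97M-V/def2-TZVP//B3LYP-D3(BJ)/def2-SVP in the gas phase proved 8.3 kcal/mol too low.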